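`N#C[C:8]1=[C:2](c2ccc(Br)cc2)[C@H:1]2O[C@@H:3]1[CH:4]=[CH:6]2`

Two bonds have to break, C1-C6 and C3-C4, and three bonds have to gain order, C1-C2, C8-C3 and C4-C6, at the expense of C2-C8: `N#C[C:8]1=[C:2](c2ccc(Br)cc2)[C@H:1]2O[C@@H:3]1[CH:4]=[CH:6]2>>N#C[c:8]1[c:2](-c2ccc(Br)cc2)[cH:1]o[cH:3]1.[CH:6]#[CH:4]`. As drawn, from left to right, this step is a retro-Diels-Alder loss of an alkyne from a 7-oxanorbornadiene to a furan. The reactant `N#C[C:8]1=[C:2](c2ccc(Br)cc2)[C@@H:1]2[CH:6]=[CH:4][C@H:3]1O2` is a bicycle with C1 and C3 as its bridgeheads. Each bridgehead bears one hydrogen and is bonded to the bridging oxygen, which forms the one-atom bridge. The two other bridges have two carbons each. In one, C2 and C8 are joined by a double bond, with C2 bonded to C1 and C8 bonded to C3. In the other, C4 and C6 are joined by a double bond, with C6 bonded to C1 and C4 bonded to C3. The six carbons make up a six-membered ring, and the oxygen closes two five-membered rings across it. The substituents all stand on one bridge: C8 carries the cyano group and C2 the para-bromophenyl group. C4 and C6 each carry a single hydrogen. C1-C6 and C3-C4 are the two links that tie the unsubstituted bridge to the bridgeheads, so their cleavage frees that bridge as a separate molecule. In the remaining ring, C1-C2 rises to a double bond, C8-C3 rises to a double bond, and C2-C8 drops to a single bond. C4-C6 rises to a triple bond. The new furan `N#C[c:8]1[cH:3]o[cH:1][c:2]1-c1ccc(Br)cc1` has a free-standing five-membered ring with two double bonds, in which C1 and C3 each bear three neighbours: the oxygen, one ring carbon and a hydrogen. The new alkyne `[CH:6]#[CH:4]` consists of C4 and C6 with one hydrogen on each carbon. Both barriers count from the reactant at its lowest located minimum, at B3LYP-D3(BJ)/def2-SVP, with geometries and harmonic frequencies of that level, as an ideal gas at 298.15 K and 1 atm; in this class one molecule passes through the saddle point. A Gibbs free energy of activation adds to the electronic barrier the changes in zero-point energy, thermal enthalpy and, times minus the temperature, entropy. This reaction's barrier: 39.8 kcal/mol in electronic energy, 35.8 kcal/mol in free energy; the correction is -4.0 kcal/mol. The entropy term alone comes to -1.2 kcal/mol: a single molecule keeps its translation and nearly all its rotation on the way to the saddle point. Over 196 counted reactions of the class: a median of -3.8 kcal/mol, -4.4 kcal/mol to -3.0 kcal/mol for four in five; here it lies inside that range. For a further reaction of the class: its electronic barrier less 3.8 kcal/mol, margin 0.8 kcal/mol: enough in at least four of five counted reactions. Here: 36.0 kcal/mol with the median correction, 35.8 kcal/mol by the calculation: 0.2 kcal/mol apart, inside the margin.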